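Look first at what sits on the ring. The starting material is a ring of five atoms, four carbons and one sulfur, and the sulfur bears two oxygens. Written with labels, it is `C[C@@H:9]1[C:7](Cl)=[CH:8][CH2:2][S:5]1(=O)=O`. The two carbons on S5 are unlike each other. C9 carries a methyl group and one hydrogen and is a stereocentre, while C2 is a plain methylene with two hydrogens. Next door to C9 stands C7, which bears the chlorine. The ring double bond joins C7 to C8, and C8 bears one hydrogen, next door to C2.

Losing sulfur dioxide asks for the same changes on any route. C9-S5 breaks and C2-S5 breaks. C9-C7 rises to a double bond, C8-C2 rises to a double bond, and C7-C8 drops to a single bond. The result is a chlorinated diene, and the fork lies in the shape of the new double bond at C9-C7. The two paths take their names from that shape. The E-alkene path runs `C[C@@H:9]1[C:7](Cl)=[CH:8][CH2:2][S:5]1(=O)=O>>C/[CH:9]=[C:7](/Cl)[CH:8]=[CH2:2].O=[S:5]=O`. The Z-alkene path runs `C[C@@H:9]1[C:7](Cl)=[CH:8][CH2:2][S:5]1(=O)=O>>C/[CH:9]=[C:7](\Cl)[CH:8]=[CH2:2].O=[S:5]=O`.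

The atoms and the bonds are the same on both, and that leaves three open questions. How long are the two breaking bonds at each transition state? How high is each barrier? In what do the two transition states differ?

Take the E-alkene path and set its two breaking bonds side by side: C9-S5 at the E-alkene transition state, 2.24 Å, is shorter than C2-S5, 2.46 Å. The Z-alkene path brings the same pair to its own saddle point: C9-S5 at the Z-alkene transition state, 2.20 Å, is shorter than C2-S5, 2.41 Å. Where do these structures stand on the way from reactant to products? The bond orders are of Wiberg's kind, in the IAO basis, at B3LYP-D3(BJ)/def2-SVP, and the transition state is central in both paths.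

Now the energies, with both paths leaving from the same reactant. Unless something else is named, an energy here is an electronic energy at ωB97M-V/def2-TZVP on geometries from B3LYP-D3(BJ)/def2-SVP in the gas phase, and a barrier is counted from the reactant at its lowest located minimum. How high are the two barriers? From the Z-alkene path to the E-alkene path the barrier in electronic energy above the reactant at its lowest located minimum at ωB97M-V/def2-TZVP//B3LYP-D3(BJ)/def2-SVP in the gas phase goes up by 5.6 kcal/mol, from 32.7 kcal/mol to 38.3 kcal/mol. The Z-alkene path is favoured over the E-alkene path, of the paths computed.

What tells the two saddle points apart? Go through them one bond at a time. For the bond to the carbon that carries the methyl group, C9-S5 at the E-alkene transition state, 2.24 Å, is longer than that bond at the Z-alkene transition state, 2.20 Å. For the bond to the methylene carbon, C2-S5 at the E-alkene transition state, 2.46 Å, is longer than that bond at the Z-alkene transition state, 2.41 Å. And how far has the bond breaking come in each structure? The two paths are about the same in the mean share of their change in bond order that the two breaking bonds have made and the synchronicity, all at the transition state.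

Next come the two ends of the reaction, with the diene and sulfur dioxide apart: the reaction energy in electronic energy between the separate, relaxed molecules of the two sides at ωB97M-V/def2-TZVP//B3LYP-D3(BJ)/def2-SVP in the gas phase on the E-alkene path, 17.2 kcal/mol, is higher than that on the Z-alkene path, 15.4 kcal/mol. Last come the barriers from the method that supplied the geometries: the barrier in electronic energy above the reactant at its lowest located minimum at B3LYP-D3(BJ)/def2-SVP in the gas phase on the E-alkene path, 23.5 kcal/mol, is higher than that on the Z-alkene path, 19.2 kcal/mol.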